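What does this step do to its atoms, and how high is its barrier at each of two kinds of calculation?

Start with the groups on the drawing, `FC(F)(F)/[C:5](=[CH:9]/[CH:3]=[CH2:1])[CH:7]=[CH2:8]>>FC(F)(F)[C:5]1=[CH:7][CH2:8][CH2:1][CH:3]=[CH:9]1`: a trifluoromethyl group sits on C5, and the other five chain carbons carry hydrogen alone. As drawn, from left to right, this step is a 6 pi electrocyclic ring closure.

Now read the reactant along its chain of six carbons, in the order C1, C3, C9, C5, C7, C8. It is an open-chain triene, with double bonds between C1 and C3, between C9 and C5, and between C7 and C8. C1 and C8 are the two methylene ends, each bearing two hydrogens. C3, C9 and C7 each bear one hydrogen. C5 bears the trifluoromethyl group and no hydrogen, so the group stands on the central double bond, with C9 and C7 as its neighbours along the chain. Neither end of the chain carries a substituent.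

The two methylene ends are the atoms that must meet: C1-C8 forms, and it is the one new bond between carbons that were apart in the reactant. Nothing breaks outright. Instead, the bonding shifts along the chain. C1-C3 drops to a single bond, C9-C5 drops to a single bond, and C7-C8 drops to a single bond. Meanwhile C3-C9 rises to a double bond and C5-C7 rises to a double bond.

The product `FC(F)(F)[C:5]1=[CH:7][CH2:8][CH2:1][CH:3]=[CH:9]1` is a six-membered ring, closed by the new C1-C8 bond, and C5 now bears the trifluoromethyl group on a ring double bond.

Geometries from B3LYP-D3(BJ)/def2-SVP; on them electronic energies in the gas phase, barriers from the reactant at its lowest located minimum. Between B3LYP-D3(BJ)/def2-SVP and B3LYP-D3(BJ)/def2-TZVP this step's barrier moves by +0.5 kcal/mol: from 26.8 kcal/mol to 27.3 kcal/mol. Over 171 steps of the class, computed alike, that change has a median of +0.6 kcal/mol; its middle eight tenths run from +0.1 kcal/mol to +1.0 kcal/mol: this step lies inside that span. For a next step of this class computed alike: add the class's median to the barrier at B3LYP-D3(BJ)/def2-SVP and allow for 0.5 kcal/mol: so near the sum came to the barrier at B3LYP-D3(BJ)/def2-TZVP in eight of ten or more of these steps. Tried on this step: 27.4 kcal/mol expected, 27.3 kcal/mol found at B3LYP-D3(BJ)/def2-TZVP: off by 0.1 kcal/mol, inside the allowance.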